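Start with the drawn structures: `C[Si](C)(C)C[CH2:3][C:5][O:7]C>>C[Si](C)(C)C/[CH:3]=[CH:5]/[O:7]C`. C5 carries two bonds, one to C3 and one to O7, and O7 bears a methyl group. C3 carries H3, a second hydrogen and a methylene group, and that methylene group bears the trimethylsilyl group. As drawn, from left to right, this step is a 1,2-shift of hydrogen in a singlet carbene. The bond H3-C5 forms, H3-C3 breaks, and C3-C5 rises to a double bond. In the product, C5 carries the former H3, O7 and C3, and C3 keeps its second hydrogen and the methylene group.

The drawing ends there, and a sceptic has to ask what it leaves open. How high is the saddle point between these two ends? And when somebody quotes that height, from which zero is it counted, by which method, and in what surroundings? A height means little until those terms are fixed. Throughout, energies are given in electronic energy at ωB97M-V/def2-TZVP//B3LYP-D3(BJ)/def2-SVP in the gas phase, unless something else is named, and a barrier is counted from the reactant at its lowest located minimum. The step then faces a barrier of 20.4 kcal/mol in electronic energy above the reactant at its lowest located minimum at ωB97M-V/def2-TZVP//B3LYP-D3(BJ)/def2-SVP in the gas phase.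

Now test the zero. What becomes of the count if it starts at the minimum that the path itself reaches on the reactant side? From that starting point, the calculation finds a barrier of 20.4 kcal/mol in electronic energy above the minimum at the reactant end of the path at ωB97M-V/def2-TZVP//B3LYP-D3(BJ)/def2-SVP in the gas phase.

Now test the method. What does a change of method make of the number, with the structures held fixed? On the geometries optimised at B3LYP-D3(BJ)/def2-SVP, the saddle point's and those of the minima on both sides, the barrier in electronic energy above the reactant at its lowest located minimum in the gas phase comes to 19.6 kcal/mol at B3LYP-D3(BJ)/def2-SVP, 22.1 kcal/mol at B3LYP/6-31G(d), 20.7 kcal/mol at B3LYP-D3(BJ)/def2-TZVP, 21.4 kcal/mol at M06-2X/6-31G(d) and 20.4 kcal/mol at ωB97M-V/def2-TZVP. How far does each departure stand from the method that produced the geometries? Taking three of them in turn, set against B3LYP-D3(BJ)/def2-SVP, B3LYP/6-31G(d)//B3LYP-D3(BJ)/def2-SVP raises the barrier, counted from the reactant at its lowest located minimum, by 2.5 kcal/mol, both in electronic energy in the gas phase. Then, set against B3LYP-D3(BJ)/def2-SVP, B3LYP-D3(BJ)/def2-TZVP//B3LYP-D3(BJ)/def2-SVP raises the barrier, counted from the reactant at its lowest located minimum, by 1.1 kcal/mol, both in electronic energy in the gas phase. Lastly, set against B3LYP-D3(BJ)/def2-SVP, M06-2X/6-31G(d)//B3LYP-D3(BJ)/def2-SVP raises the barrier, counted from the reactant at its lowest located minimum, by 1.8 kcal/mol, both in electronic energy in the gas phase.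

The surroundings remain to be tested. How far does the barrier move once a continuum surrounds the molecule? Going from the gas phase to a conductor-like polarizable continuum model of acetonitrile at B3LYP-D3(BJ)/def2-SVP, in electronic energy, moves the barrier, counted from the reactant at its lowest located minimum, by 0.4 kcal/mol, which counts as about the same, and going from the gas phase to the SMD (solvation model based on density) continuum model of acetonitrile at B3LYP-D3(BJ)/def2-SVP, in electronic energy, moves the barrier, counted from the reactant at its lowest located minimum, by 0.4 kcal/mol, which counts as about the same. The other solvent comes next. Going from the gas phase to a conductor-like polarizable continuum model of toluene at B3LYP-D3(BJ)/def2-SVP, in electronic energy, moves the barrier, counted from the reactant at its lowest located minimum, by 0.3 kcal/mol, which counts as about the same, and going from the gas phase to the SMD (solvation model based on density) continuum model of toluene at B3LYP-D3(BJ)/def2-SVP, in electronic energy, moves the barrier, counted from the reactant at its lowest located minimum, by 0.0 kcal/mol, which counts as about the same.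

One question is left: where does the step lead? The path shows a -49.3 kcal/mol reaction energy in electronic energy between the minima at the two ends of the path at B3LYP-D3(BJ)/def2-SVP in the gas phase. The step has a -45.6 kcal/mol reaction energy in electronic energy between the minima at the two ends of the path at ωB97M-V/def2-TZVP//B3LYP-D3(BJ)/def2-SVP in the gas phase.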